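How high is the barrier to carrying one inner ring of this biaryl through the plane of the other? The answer begins with the drawing.

`O=C(/C=C/c1cc[c:3]([OH:1])[c:10](-[c:9]2[c:5]([OH:6])ccc(/C=C/C(=O)c3c(O)cc(O)cc3O)[cH:7]2)[cH:4]1)c1c(O)cc(O)cc1O`

The moving part is the bond C9-C10, which joins the inner pair of benzene rings. Each of these rings carries a long enone arm, attached para to its hydroxy group and ending in a further benzene ring with hydroxy groups of its own. No bond forms or breaks: this is a biaryl-type turn through the plane. Around C9-C10, C3 bears a hydroxy group, C4 bears a hydrogen, C5 bears a hydroxy group and C7 bears a hydrogen. Going through the plane brings C5 past C4 and C7 past C3. Behind the energies and coordinates stands OrbMol v2, a neural network potential.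

The forecaster set the enone arms aside, since they sat far from the axis and seemed to matter only through mild conjugation. In the flat form the hydroxyls lay on opposite sides, and the forecaster saw each oxygen pressing against a ring hydrogen, O6 against H4 and O1 against H7, rather than against the other oxygen. Those contacts looked tight yet tolerable, as the bonds could splay and each hydroxyl hydrogen could turn away from the other ring, while a weak attraction between oxygen and ring hydrogen and the return of full conjugation across C9-C10 helped a little. For the start the forecaster pictured a geometry in which one hydroxyl donated a hydrogen bond to the other oxygen, which required clearly non-coplanar rings, twisted somewhat beyond plain biphenyl. Reaching the plane then had to pay the ortho strain and give up that hydrogen bond, with regained conjugation returning part of the cost. The forecaster accordingly committed to a barrier of middling height, one that left the rings free to turn at ordinary temperatures.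

Energies are gas-phase electronic energy, counted from the starting minimum. The path passes through a saddle point 7.5 kcal/mol above the start. The path started from one initial conformer. The end lies at 0.3 kcal/mol against the start, which counts as level. The geometry along the path comes next. The twist about C9-C10 reads 0° in the transition state, against about 55° at the start and about 55° at the end, and the torsion angle C5-C9-C10-C3 measures 180° at the transition state. C9-C10 comes to 1.50 Å in the transition state, against 1.49 Å at the start and 1.49 Å at the end, while the angle C7-C9-C10 stays at 121° throughout. The contacts between the rings complete the picture. At the transition state, where C5 meets C4, O6···H4 is down to 1.94 Å, and at the transition state, where C7 meets C3, H7···O1 is down to 1.94 Å. The potential imitates ωB97M-V/def2-TZVPD. The forecast can now be set beside these figures. The guess for the barrier, 7.0 kcal/mol, came out 0.5 kcal/mol too low. For the twist at the start the guess, 55°, equals what was computed. The passage with C5 facing C3 was not computed.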